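The bonds to be broken in `O=[C:3]1[CH2:4]/[C:7](=C\c2ccoc2)[O:9]1>>O=[C:3]=[CH2:4].C(c1ccoc1)=[C:7]=[O:9]` are C4-C7 and C3-O9, which are opposite edges of one ring, and no bond between separate atoms has to be made. The reactant is a lactone whose four-membered ring consists of C3, C4, C7 and O9. C3 is the carbonyl carbon of the lactone: it carries the exocyclic oxygen and is joined to C4 and to the ring oxygen O9. C4 is a methylene carbon with two hydrogens, lying between C3 and C7. C7 carries no hydrogen; besides its ring bonds to C4 and O9, it has an exocyclic double bond to a carbon that bears one hydrogen and a furan ring. The furan is attached through a ring carbon one atom removed from the furan oxygen. In the products, C4-C3 rises to a double bond, which makes a ketene of C3, C4 and the carbonyl oxygen. O9-C7 rises to a double bond, which makes a second ketene, with O9 now the ketene oxygen on C7.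
A card (the numbers of one class's reactions, counted together) of this reaction's class rests on 54 reactions that we have computed ourselves; each is, as drawn, a [2+2] cycloreversion of a 4-alkylidene beta-lactone to two ketenes; they all start from a beta-lactone with no group at position 3 and an exocyclic double bond at position 4 whose outer carbon bears either one group or methyl and a second group, a 4-isopropylidene beta-lactone with one group at position 3, or a 4-methylene beta-lactone with methyl and a second group at position 3. The setting: electronic energy, ωB97M-V/def2-TZVP//B3LYP-D3(BJ)/def2-SVP, the gas phase; a barrier is measured from the minimum at the reactant end of the path. Half of the card's barriers lie under 49.7 kcal/mol, half over it; the middle eight tenths reach from 45.1 kcal/mol to 54.1 kcal/mol. Estimating each member by the median of all the others gives a mean absolute error of 2.6 kcal/mol, and 52% of the members come out within two kcal/mol. Without this reaction in the count the card's median, its estimate, is 49.6 kcal/mol. 50.5 kcal/mol is the barrier from this reaction's own calculation. Held against the range that eight in ten of the card's barriers fill, this barrier lies inside it. The estimate came out 0.9 kcal/mol too low, a miss smaller than the card's mean error of 2.6 kcal/mol. At the saddle point, the card has C4-C7 between 1.61 Å and 1.77 Å in eight of ten reactions and estimates 1.65 Å; calculated: 1.67 Å; the card has C3-O9 between 2.32 Å and 2.46 Å in eight of ten reactions and estimates 2.41 Å; calculated: 2.43 Å.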